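On the left of `F[C:1]F.O=C[C:6](Cl)=[CH2:5]>>O=C[C@:6]1(Cl)[C:1](F)(F)[CH2:5]1`, C1 carries two fluorines and nothing else, C6 carries a chlorine and an aldehyde group, and C5 is a methylene end. As drawn, from left to right, this step is an addition of a singlet carbene to an alkene (cyclopropanation). The carbene is `F[C:1]F`, a single carbon with its two fluorines. The alkene `[CH2:5]=[C:6](Cl)C=O` is a small aldehyde: the carbonyl carbon is attached to C6, and C6 is doubly bonded to C5. The product `O=C[C@@:6]1(Cl)[CH2:5][C:1]1(F)F` is a cyclopropane that keeps the aldehyde group on the ring. Two new bonds appear, C1-C5 and C1-C6, and both of them end on the carbene carbon. C5-C6 drops to a single bond. C6 has four different groups on it on the product side, namely the chlorine, the aldehyde carbon, C1 and C5, and the product is drawn as one of its two mirror-image forms. Reaction energies are differences between the separate, relaxed molecules of the two sides; electronic energies in the gas phase are used throughout; both levels are run on one set of geometries, from B3LYP-D3(BJ)/def2-SVP. From B3LYP/def2-SVP to B3LYP-D3(BJ)/def2-SVP this step's reaction energy goes from -47.1 kcal/mol to -50.4 kcal/mol; that is a shift of -3.3 kcal/mol. Among the 153 steps counted for this class, the shift has a median of -4.2 kcal/mol, eight of ten from -7.0 kcal/mol to -3.4 kcal/mol; among those counted, this step lies over that span. On a further step of the class, its reaction energy at B3LYP/def2-SVP less 4.2 kcal/mol stands for the one at B3LYP-D3(BJ)/def2-SVP, with a margin of 2.8 kcal/mol, as far as that span reaches from the median; the margin tells how well the one level can stand in for the other in this class, not how accurate either is; in this class the margin exceeds half of the median shift (2.8 kcal/mol against 4.2 kcal/mol): eight of ten counted steps shift the same way, by anything from -7.0 kcal/mol to -3.4 kcal/mol, so the rule gives the direction rather than the size. This step by the rule: -47.1 kcal/mol less 4.2 kcal/mol comes to -51.3 kcal/mol, against -50.4 kcal/mol at B3LYP-D3(BJ)/def2-SVP; the two values lie 0.9 kcal/mol apart, inside the margin; without the median shift the two values lie 3.3 kcal/mol apart; a step beyond the span's end nearer the median can still lie inside the margin, which is the span's longer side.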